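`CC(C)/[CH:8]=[S+:2]/[O-:6].C1CC1[CH:3]=[CH2:1]>>CC(C)[C@@H:8]1[S:2][O:6][CH2:1][C@H:3]1C1CC1`

`CC(C)/[CH:8]=[S+:2]/[O-:6].Brc1ccc([CH:3]=[CH2:1])cc1>>CC(C)[C@@H:8]1[S:2][O:6][CH2:1][C@H:3]1c1ccc(Br)cc1`

The two reactions drawn here belong to one class: read from left to right, each is a 1,3-dipolar cycloaddition of a sulfine (a thiocarbonyl oxide) to an alkene.

Both the cyclopropyl member and the 4-bromophenyl member start from one and the same sulfine, in which C8 carries a hydrogen and an isopropyl group and is double-bonded to S2, and S2 in turn bears O6; the drawing places a positive formal charge on S2 and a negative one on O6. Each partner alkene is monosubstituted, with a terminal methylene carbon C1 double-bonded to C3. The reacting atoms are labelled alike in the two reactions, and the drawn bond changes are the same. Two bonds form, C8-C3 and O6-C1. C8-S2 drops to a single bond, and C3-C1 drops to a single bond. No bond breaks in the drawing, and both formal charges are absent from the products. The one group that is changed stands on C3, an atom of the new C8-C3 bond. In the cyclopropyl member it is a three-membered carbocycle joined to C3 through one of its ring carbons. In the 4-bromophenyl member it is a benzene ring joined to C3, with bromine at the ring position para to that link. Each product is a saturated five-membered ring that runs S2, O6, C1, C3, C8, with the isopropyl group on C8 and the changed group on C3; these two carbons are stereocentres, drawn with defined configurations.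

Two barriers that lie 1.0 kcal/mol or less apart count as too close to call; each structure is the one optimised at B3LYP-D3(BJ)/def2-SVP, whatever the level of its energy; electronic energy and the gas phase hold for every barrier here; the two barriers have one kind of zero: the separated molecules. Each member's transition state is the exo one; the endo paths are not compared here.

At B3LYP/def2-SVP the barrier is 21.9 kcal/mol for the cyclopropyl member and 18.3 kcal/mol for the 4-bromophenyl member: the 4-bromophenyl member has the lower one, by 3.6 kcal/mol.

At B3LYP-D3(BJ)/def2-SVP, the cyclopropyl member has a barrier of 12.2 kcal/mol and the 4-bromophenyl member one of 7.5 kcal/mol; between the two lies a gap of 4.7 kcal/mol, the 4-bromophenyl member being the lower.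

Going from B3LYP/def2-SVP to B3LYP-D3(BJ)/def2-SVP, the barrier of the cyclopropyl member moves by -9.7 kcal/mol, that of the 4-bromophenyl member by -10.8 kcal/mol; the gap between the two, counted as the 4-bromophenyl member's barrier less the cyclopropyl member's, changes from -3.6 kcal/mol to -4.7 kcal/mol, by 1.1 kcal/mol.

With 436 pairs of 356 reactions of this class counted, by size, the median move is 10.2 kcal/mol for a barrier and 0.6 kcal/mol for a gap, and eight gaps of ten move by 1.1 kcal/mol or less; of the 280 pairs whose gap is called at B3LYP/def2-SVP, the order is kept at B3LYP-D3(BJ)/def2-SVP by 250, turned round by none and too close to call for 30; this pair is one of those counted.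

As for a further pair of this class, the gap at B3LYP-D3(BJ)/def2-SVP is usually found within 1.1 kcal/mol of the gap at B3LYP/def2-SVP; a barrier by itself moves by 10.2 kcal/mol in the median, at least twice as far as a gap (0.6 kcal/mol); none of these numbers says how accurate either level is.

This pair's own move of the gap, 1.1 kcal/mol, lies within the 1.1 kcal/mol of eight in ten; the order of the two holds, with the 4-bromophenyl member the lower at B3LYP/def2-SVP as at B3LYP-D3(BJ)/def2-SVP.

How often such an estimate holds was counted on some computed cases of the class; for further cases it may hold less often.

A basis as small as def2-SVP describes oxidised sulfur poorly. B3LYP-D3(BJ)/def2-SVP puts the barriers too low: on the same geometries ωB97M-V/def2-TZVP gives 23.4 kcal/mol for the cyclopropyl member and 18.8 kcal/mol for the 4-bromophenyl member.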